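Take the reaction as drawn and look at what sits on each reacting atom: `C[C:5](=O)[C:2](=O)[C:4](C(=O)O)=[CH2:3]>>C[C:5](=O)[CH2:3][C:4](C(=O)O)=[C:2]=O`. C5 carries a methyl group and a carbonyl oxygen. C2 carries a carbonyl oxygen of its own and stands between C5 and C4, so the two carbonyl groups are neighbours in the reactant. C4 bears the carboxylic acid group and is joined to C2 and to C3, and C3 is a bare methylene end, double-bonded to C4.

Now compare the two sides, as you would at the board. C5-C3 forms and C2-C5 breaks, so the acetyl group moves from C2 over to C3. C2-C4 rises to a double bond and C4-C3 drops to a single bond, so C2 ends up as the central carbon of a ketene.

What should you expect from the structures alone? One would expect no easy orbital path for a shift of this kind. The forecaster reasoned that a ketene would be dearer than a ketone, and that the transition state should therefore sit late. It inferred its figure for the barrier from that cost and the orbital path. The forecaster thought that the forming ketene would be a good electron sink, and that C2-C5 should therefore loosen before C5-C3 closes. The forecaster pictured a dissociative first phase and a bond-forming second phase along the path.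

Let us walk that path. Throughout, energies are given in electronic energy at B3LYP-D3(BJ)/def2-SVP in the gas phase, unless something else is named, and a barrier is counted from the minimum at the reactant end of the path. Keep in mind also that the bond orders are of Wiberg's kind, in the IAO basis.

Put your eye on C5-C3 and C2-C5: at 2% of the stretch of the path in which the bonds change the electronic energy at B3LYP-D3(BJ)/def2-SVP in the gas phase is 21.0 kcal/mol above the minimum at the reactant end of the path, with C5-C3 at 2.58 Å (bond order 0.01), C2-C5 at 1.69 Å (0.81).

Where does the transition state lie? The transition state comes at 41% of the stretch of the path in which the bonds change.

What do C5-C3 and C2-C5 look like at that point? At 41% of the stretch of the path in which the bonds change the electronic energy at B3LYP-D3(BJ)/def2-SVP in the gas phase is 66.0 kcal/mol above the minimum at the reactant end of the path, with C5-C3 at 2.31 Å (bond order 0.33), C2-C5 at 2.10 Å (0.35).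

The blind forecast that the transition state would be late does not hold: the two forming and breaking bonds have made 47% of their change in bond order at the transition state, on average: by that measure (under 40% early, over 60% late) it is central; where it lies on the way, in per cent of the stretch, is another measure.

How high is the climb? The saddle point stands at a barrier of 71.0 kcal/mol in electronic energy above the minimum at the reactant end of the path at ωB97M-V/def2-TZVP//B3LYP-D3(BJ)/def2-SVP in the gas phase. On the path itself you have a barrier of 66.0 kcal/mol in electronic energy above the minimum at the reactant end of the path at B3LYP-D3(BJ)/def2-SVP in the gas phase. The blind forecast of 42.0 kcal/mol for the barrier in electronic energy above the minimum at the reactant end of the path at B3LYP-D3(BJ)/def2-SVP in the gas phase came out 24.0 kcal/mol too low.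

Do the two bonds change together or one after the other? C2-C5 reaches half of its change at 36% of the stretch of the path in which the bonds change, and C5-C3 reaches half of its change at 49% of that stretch. As for the sequence, the blind forecast that C2-C5 would change before C5-C3 along the path has the numbers leaning in its favour: they put C2-C5 ahead, though not by enough on every measure for a firm call.

Now the form of the path as a whole: the forecast that the path would run in two stages does not hold: along the path the bonds change in one stage.

Read C5-C3 and C2-C5 once more: at 100% of the stretch of the path in which the bonds change the electronic energy at B3LYP-D3(BJ)/def2-SVP in the gas phase is 10.5 kcal/mol above the minimum at the reactant end of the path, with C5-C3 at 1.67 Å (bond order 0.90), C2-C5 at 2.53 Å (0.02).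

Note that the point at 100% of that stretch is not the path's end: its energy stands 21.9 kcal/mol above the minimum at the product end of the path. The calculation gives a reaction energy in electronic energy between the minima at the two ends of the path at B3LYP-D3(BJ)/def2-SVP in the gas phase that comes to -11.4 kcal/mol. At this level, the forecaster's guess that the ketene would be dearer than the ketone does not hold.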